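Formaldehyde meets a carbon that carries a methyl group and three nitrogens: `[O:2]=[CH2:1].CN(N)[C:3](N)([NH2:6])[CH3:7]>>[H]/[N:6]=[C:3](\N)N(C)N.[OH:2][CH2:1][CH3:7]`.

A class here gathers steps in which the same bonds change; in this step a carbon-carbon bond forms, a hydrogen-oxygen bond forms, a carbon-carbon bond breaks, a hydrogen-nitrogen bond breaks, a carbon-nitrogen single bond becomes a double bond and a carbon-oxygen double bond becomes a single bond; its fellow members are steps that start from two molecules, from a public data set, recomputed here. Of a structure only the changing bonds, and which of them have an atom in common, decide on membership; 10 non-hydrogen atoms is the largest member's size.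

Which atoms react? In `[O:2]=[CH2:1]`, C1 bears two hydrogens and a double bond to O2. In `CN(N)[C:3](N)([NH2:6])[CH3:7]`, the central carbon is C3, its methyl carbon is C7, and N6 is an amino nitrogen, one of whose two hydrogens is H6. The other two nitrogens on C3 belong to an amino group and to a nitrogen that bears a methyl group and an amino group of its own.

Which bonds change between these atoms? The methyl group ends on C1: C7-C3 breaks and C1-C7 forms. H6 ends on O2: H6-N6 breaks and O2-H6 forms. C3-N6 rises to a double bond, and C1-O2 drops to a single bond.

What shape do the reacting atoms take at the saddle point? C1, O2, H6, N6, C3 and C7 form a ring of six atoms there.

What is new in the products? Ethanol, `[CH3:7][CH2:1][OH:2]`, now has C1 between the methyl group and the hydroxyl oxygen O2. In `[H]/[N:6]=[C:3](\N)N(C)N`, C3 bears three nitrogens and N6 bears one hydrogen.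

B3LYP-D3(BJ)/def2-SVP for energies, geometries and harmonic frequencies alike, ideal gases at 298.15 K and 1 atm each; in this class two molecules meet at the saddle point, and barriers count from the separated molecules. Zero-point energy, thermal enthalpy and entropy all change on the way up; the first two changes, and minus the temperature times the third, make the electronic barrier a free energy of activation. This step's barrier goes from 51.2 kcal/mol in electronic energy to 61.1 kcal/mol in free energy: by +9.9 kcal/mol. The entropy term alone comes to +10.7 kcal/mol: at the saddle point two molecules move as one unit, and free motion has turned into vibration. +11.3 kcal/mol is the median correction over 92 of the class's steps, and +9.6 kcal/mol to +12.6 kcal/mol holds four in five of them; the step told here lies inside that range. An estimate for a further step of the class: its electronic barrier and 11.3 kcal/mol on top, give or take 1.7 kcal/mol; at least four counted steps in five bear that out. Here: 62.5 kcal/mol by the sum, 61.1 kcal/mol by the calculation: 1.4 kcal/mol apart, inside the margin. This step's electronic barrier is better taken from ωB97M-V/def2-TZVP, which on the same geometries gives 62.9 kcal/mol.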